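`C[C@@H]1[C@@H](C=O)[C@@:6]2(C)[N:2]=[CH:4][C@@H:1]1[N:3]=[N:8]2`

A methyl group sits on C6 and a hydrogen on each of C1 and C4 in the reaction `C[C@@H]1[C@@H](C=O)[C@@:6]2(C)[N:2]=[CH:4][C@@H:1]1[N:3]=[N:8]2>>C[C@@H]1[C@@H](C=O)[C:6](C)=[N:2][CH:4]=[CH:1]1.[N:3]#[N:8]`. Next to C6 stands the ring carbon with the aldehyde group, and next to C1 the ring carbon with a second methyl group.

As drawn, from left to right, this step is a retro-Diels-Alder loss of dinitrogen from the bicyclic adduct of an azine and an alkene.

How is the reactant built? C6 and C1 are the bridgeheads of a bicyclic skeleton with three bridges of two atoms each. One bridge is N2 and C4, joined by a double bond. Another is N3 and N8, also joined by a double bond, with N8 on C6 and N3 on C1. The third is the pair of saturated ring carbons that carry the aldehyde and methyl groups. Any two bridges make a six-membered ring with the bridgeheads. C6 and C1 each have four single bonds in the reactant.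

Which bonds break? C6-N8 breaks and N3-C1 breaks. These two bonds tie the bridge of N3 and N8 to the bridgeheads. No bond forms between atoms that are unbonded in the reactant.

Which bonds change their order? N8-N3 rises to a triple bond, and this pair of atoms is the dinitrogen `N#N`. C6-N2 rises to a double bond. C1-C4 rises to a double bond. C4-N2 drops to a single bond.

What is new in the other product, `C[C:6]1=[N:2][CH:4]=[CH:1][C@H](C)[C@H]1C=O`? One six-membered ring with a single nitrogen atom in it stands where the bicyclic skeleton stood. C6 bears its methyl group and a double bond to N2, and C1 and C4 each bear a hydrogen and share a double bond.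

Counted from the reactant at its lowest located minimum; in this class one molecule passes through the saddle point; all at B3LYP-D3(BJ)/def2-SVP, geometries and harmonic frequencies too, as an ideal gas at 298.15 K and 1 atm. From electronic to Gibbs free energy a barrier adds three changes: zero-point energy, thermal enthalpy, and entropy times minus the temperature. The barrier goes from 7.3 kcal/mol in electronic energy to 5.1 kcal/mol in free energy: by -2.2 kcal/mol. One molecule keeps its translation and nearly all its rotation: the entropy term alone comes to -0.6 kcal/mol. 214 reactions counted for the class: a median correction of -2.2 kcal/mol, four in five between -2.4 kcal/mol and -1.9 kcal/mol; here it lies inside that range. For a further reaction of the class: its electronic barrier less 2.2 kcal/mol, margin 0.3 kcal/mol: enough in at least four of five counted reactions. 7.3 kcal/mol less 2.2 kcal/mol leaves 5.1 kcal/mol; computed: 5.1 kcal/mol; the gap, 0.0 kcal/mol, lies inside the margin.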